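Notes to self on the shift in `C=[C:7](N)[CH2:9]/[C:8](C)=[N:5]/C>>C=[C:7](N)[N:5](C)[C:8](C)=[CH2:9]`. The forecaster pictured this step as a migration of C7 across the three-atom unit from C9 to N5. What the drawing shows is plain enough. In `C=[C:7](N)[CH2:9]/[C:8](C)=[N:5]/C` C7 carries an amino group and a terminal methylene, and it is bonded to the methylene carbon C9. C9 is bonded to C8, which bears a methyl group and is doubly bonded to N5. N5 has its own methyl group. In `[CH2:9]=[C:8](C)[N:5](C)[C:7](=C)N` C7 sits on nitrogen: C7-N5 forms and C9-C7 breaks. C9-C8 rises to a double bond, and C8-N5 drops to a single bond. The reacting atoms C7, C9, C8 and N5 make a ring of four atoms at the transition state.

Now the reasoning from the structures alone. The forecaster pictured C7 as a bridging atom, bound to both C9 and N5 at the saddle point. It reasoned that the amino group would steady positive character on C7 as the old bond stretches. It thought that the three-atom fragment would carry the compensating negative character. The forecaster argued that an amino-substituted vinyl group should tolerate bridging better than a bare alkyl group would. It also expected the four-membered arrangement to cost the imine and the enamine their conjugation (mistakenly for the imine, which the saturated C9 already cuts off from the enamine), and it guessed the barrier on that balance. The forecaster judged that the two ends should lie close in energy, so it expected a central transition state. For the geometry, both partial bonds were expected to be long. The forecaster reasoned that the forming bond should be the shorter of the two, since a carbon-nitrogen bond was thought to be intrinsically shorter than a carbon-carbon bond.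

On to the calculation, geometry before energy. The migrating carbon starts with C9-C7 at 1.51 Å at the reactant end of the path. In the optimised saddle point the new contact stands as C7-N5 at 1.58 Å at the transition state. The forecast of 1.95 Å for C7-N5 was 0.37 Å too long. For reference, the finished bond has C7-N5 at 1.42 Å at the product end of the path. The old bond appears at the saddle point as C9-C7 at 1.84 Å at the transition state. About that length: the forecast of 2.15 Å for C9-C7 was 0.31 Å too long. The structure has a single imaginary frequency of 451i cm-1, and of the stretching of the two forming and breaking bonds in the imaginary mode, C9-C7 makes up 84%.

Next question: how far has each bond come? A convention to keep in mind: charges are IAO charges and bond orders are Wiberg bond orders in the IAO basis, at B3LYP-D3(BJ)/def2-SVP. The computed values are a bond order of 0.74 for C7-N5 at the transition state and a bond order of 0.64 for C9-C7. Put as progress, C7-N5 has covered 70% of the way to its product bond order, while C9-C7 has covered 36% of the way to its product bond order. C7-N5 is further along than C9-C7 at the transition state. The two bonds that only change order show a bond order of 1.10 for C9-C8 at the transition state and a bond order of 1.64 for C8-N5. Averaged, the two forming and breaking bonds have made 53% of their change in bond order on average. As to where the saddle point sits, the blind forecast that the transition state would be central holds: the saddle point is central.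

Finally the energies. Convention again: what follows is electronic energy at M06-2X/def2-TZVP on geometries from B3LYP-D3(BJ)/def2-SVP in the gas phase wherever nothing else is named, with each barrier counted from the minimum at the reactant end of the path. The two minima are linked by a reaction energy of 1.3 kcal/mol in electronic energy between the minima at the two ends of the path at M06-2X/def2-TZVP//B3LYP-D3(BJ)/def2-SVP in the gas phase. The climb to the four-membered saddle point comes out as a barrier of 67.0 kcal/mol in electronic energy above the minimum at the reactant end of the path at M06-2X/def2-TZVP//B3LYP-D3(BJ)/def2-SVP in the gas phase. On the height of it, the blind forecast of 36.0 kcal/mol for the barrier in electronic energy above the minimum at the reactant end of the path at M06-2X/def2-TZVP//B3LYP-D3(BJ)/def2-SVP in the gas phase was 31.0 kcal/mol too low.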